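`COC(=O)[N-:8][N+:9](C)=[CH2:1].C/[CH:5]=[CH:7]/C>>COC(=O)[N:8]1[N:9](C)[CH2:1][C@@H:5](C)[C@@H:7]1C`

`COC(=O)[N-:8][N+:9](C)=[CH2:1].C/[CH:7]=[CH:5]/C=O>>COC(=O)[N:8]1[N:9](C)[CH2:1][C@@H:5](C=O)[C@@H:7]1C`

The two reactions shown share their class: either one, taken from left to right as drawn, is a 1,3-dipolar cycloaddition of an azomethine imine to an alkene.

One group is exchanged between these two reactions: where the methyl member has a methyl group, the formyl member has a formyl group. Left-hand side, both reactions: the same azomethine imine, a chain of C1, N9 and N8. C1 is a methylene end, double-bonded to N9; N9 carries a methyl group and the formal plus charge; N8 carries the formal minus charge and a methoxycarbonyl group. Beside it stands the alkene, its double bond between C5 and C7. Right-hand side, both reactions: one molecule, built on a five-membered ring that runs N8, N9, C1, C5, C7. Two bonds form, C1-C5 and N8-C7, and these close the ring. C1-N9 drops to a single bond, C5-C7 drops to a single bond, and the formal charges on N8 and N9 are gone. Now the exchanged group's place. On the left-hand side it is bonded directly to C5, one of the alkene carbons and an atom whose bonds change. On the right-hand side it is still on that atom, now the ring carbon between C1 and C7.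

Gas phase and electronic energy are common to the four reaction energies; reaction energies are ranked with their signs, the more negative being the lower, and not ranked at 1.0 kcal/mol or less apart; the structures of reactants and products were optimised once, at B3LYP-D3(BJ)/def2-SVP, and both levels use them; either member's reaction energy is a difference between the separate, relaxed molecules of the two sides: right-hand side less left-hand side.

The methyl member has a reaction energy of -48.9 kcal/mol at M06-2X/def2-TZVP, the formyl member one of -45.1 kcal/mol; the two differ by 3.8 kcal/mol, with the methyl member the lower.

The reaction energies at ωB97M-V/def2-TZVP are -52.2 kcal/mol (the methyl member) and -48.5 kcal/mol (the formyl member): the methyl member is lower in reaction energy by 3.7 kcal/mol.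

The difference, the formyl member's reaction energy less the methyl member's, is what a formal exchange would cost or give: the formyl member's reaction forwards together with the methyl member's backwards.

As the level changes, the methyl member's reaction energy shifts by -3.3 kcal/mol, the formyl member's by -3.4 kcal/mol; with its sign, the difference is +3.8 kcal/mol before and +3.7 kcal/mol after the change, 0.1 kcal/mol apart.

Within the class (288 counted pairs from 303 reactions), a pair's difference changes by a median of 0.2 kcal/mol, against 2.9 kcal/mol for a reaction energy alone, both as sizes; in eight pairs out of ten the change is 0.5 kcal/mol or less; for the 196 pairs that can be ranked at M06-2X/def2-TZVP, the ranking at ωB97M-V/def2-TZVP is the same in 187, reversed in none and too close to call in 9; the pairs counted for the class include this pair.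

If a pair is a new one of this class, the difference at M06-2X/def2-TZVP serves as the estimate at ωB97M-V/def2-TZVP, to within 0.5 kcal/mol eight times out of ten; the ranking is kept in 187 of 196 ranked pairs; for a single reaction energy the median shift is 2.9 kcal/mol: at least twice a difference's 0.2 kcal/mol; the counts compare one setting with the other and give no verdict on either level.

For this pair the rule is off by 0.1 kcal/mol, a miss within the 0.5 kcal/mol that covers eight pairs in ten; the methyl member stays the lower member, at M06-2X/def2-TZVP and at ωB97M-V/def2-TZVP.

How often such an estimate holds was counted on some computed cases of the class; for further cases it may hold less often.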